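`F[C:2]([CH:3]=[CH2:8])=[CH2:5].O=C/[CH:1]=[CH:6]/C(F)(F)F`

Both reactions join the same fluorinated diene, `[CH2:8]=[CH:3][C:2](=[CH2:5])F`, to an unsaturated aldehyde, and the drawn structures show where they part. On the diene the fluorine sits on C2, and the two ends of the diene are C5 and C8. In the partner the carbon-carbon double bond runs between C1 and C6. C1 carries the aldehyde group, and C6 carries the group that varies: a trifluoromethyl group in `O=C/[CH:1]=[CH:6]/C(F)(F)F`, a 2-furyl group in `O=C/[CH:1]=[CH:6]/c1ccco1`. Two bonds form, C8-C6 and C5-C1. C6-C1 drops to a single bond, as do C8-C3 and C2-C5, and C3-C2 rises to a double bond. The varied group thus stands directly on an atom that gains a bond, and the aldehyde group stands on the atom that gains the other.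

From the structures the forecaster reasoned that the aldehyde group would activate the double bond in both members. It expected a trifluoromethyl group on C6 to pull the empty orbital of the partner down further. It argued that a 2-furyl ring would donate into the double bond and raise that orbital. The forecaster expected a further cost from the loss of conjugation between ring and double bond on the way to the transition state. It thought that both effects would push the same way. The forecaster concluded that the trifluoromethyl member should have the lower barrier and that a clear gap should separate the two members.

The level is ωB97M-V/def2-TZVP//B3LYP-D3(BJ)/def2-SVP in the gas phase and the energies are given in electronic energy, unless something else is named; a barrier is counted from the separated molecules. The blind forecast that the trifluoromethyl member would have the lower barrier holds: the barrier in electronic energy above the separated molecules at ωB97M-V/def2-TZVP//B3LYP-D3(BJ)/def2-SVP in the gas phase for the 2-furyl member, 19.9 kcal/mol, is higher than that for the trifluoromethyl member, 14.9 kcal/mol. On the size of the gap, the blind forecast of 4.0 kcal/mol for the gap by which the trifluoromethyl member would lie below the other, both barriers taken in electronic energy above the separated molecules at ωB97M-V/def2-TZVP//B3LYP-D3(BJ)/def2-SVP in the gas phase, came out 1.0 kcal/mol too small, which counts as a hit. With the 2-furyl group on C6, the barrier in electronic energy above the separated molecules at ωB97M-V/def2-TZVP//B3LYP-D3(BJ)/def2-SVP in the gas phase of the 2-furyl member lies 5.0 kcal/mol above that of the trifluoromethyl member.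

Now the transition states, where the reacting atoms form a ring of six atoms in an endo arrangement in each member, with the aldehyde's carbonyl group s-cis to the C6-C1 double bond. By bond order is meant the Wiberg bond order in the IAO basis, at B3LYP-D3(BJ)/def2-SVP. The inquiry starts at C6, the atom that carries the varied group, and at its new bond to C8. The two members are about the same in the mean share of their change in bond order that the two forming bonds have made and the share of its change in bond order that C8-C6 has made, all at the transition state. The transition state is early in both members. The other forming bond, C5-C1, closes at the carbon that carries the aldehyde group. For this bond, the share of its change in bond order that C5-C1 has made at the transition state of the trifluoromethyl member, 25%, is smaller than that at the transition state of the 2-furyl member, 34%. On how evenly the two forming bonds change, the synchronicity at the transition state of the trifluoromethyl member, 0.75, is smaller than that at the transition state of the 2-furyl member, 0.91. At the end of the step, the reaction energy in electronic energy between the separate, relaxed molecules of the two sides at ωB97M-V/def2-TZVP//B3LYP-D3(BJ)/def2-SVP in the gas phase for the trifluoromethyl member, -49.4 kcal/mol, is lower than that for the 2-furyl member, -40.8 kcal/mol. Finally, the barrier in electronic energy above the separated molecules at B3LYP-D3(BJ)/def2-SVP in the gas phase for the 2-furyl member, 14.3 kcal/mol, is higher than that for the trifluoromethyl member, 7.5 kcal/mol.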